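Bonds to be made and broken, read off `N[C:2](N)([NH:7][CH3:9])[CH3:3]>>N[C-:2](N)[NH+:7]=[CH2:9].[CH4:3]`: C3-H9 forms, while C2-C3 and C9-H9 break. Its class: steps of two public data sets, computed anew, in which bonds between the same elements form, break and change their order in the same pattern. The reactant `[CH3:9][NH:7][C:2]([CH3:3])(N)N` is an open-chain molecule of three carbons and three nitrogens, neutral as drawn, with no ring anywhere. Its hub is C2, which has four neighbours and no hydrogen: two unlabelled amino groups, the methyl carbon C3 and the nitrogen N7. N7 bears one hydrogen and the methyl carbon C9. H9 is one of the three hydrogens on C9. C3 carries three hydrogens of its own and is bonded to nothing else beyond C2. The two carbons that exchange H9 are therefore not bonded to each other as drawn: the chain runs from C3 through C2 and N7 to C9. Neither amino nitrogen takes part in a bond that forms or breaks, and both stay on C2 in the product. In this one step H9 leaves C9 and joins C3, and C3 leaves C2, so one molecule gives two. C3 with H9 is methane, `C`. The other fragment, `[CH2:9]=[NH+:7][C-:2](N)N`, has a new double bond between N7 and C9, which makes C9 a methylene end. N7, still with its hydrogen, bears a formal plus charge, and C2, now with three neighbours, bears a formal minus charge. Electronic energies in the gas phase, barriers from the minimum at the reactant end of the path; both levels on geometries from B3LYP-D3(BJ)/def2-SVP. From B3LYP/def2-SVP to B3LYP-D3(BJ)/def2-SVP this step's barrier goes from 69.5 kcal/mol to 69.3 kcal/mol: by -0.2 kcal/mol. That move has a median of -0.2 kcal/mol in its class (79 steps computed alike) and runs from -0.6 kcal/mol to +0.7 kcal/mol in eight of ten: this step lies inside that span. The class's median move, -0.2 kcal/mol, is small: what counts on a next step of this class computed alike is the allowance: the barrier at B3LYP/def2-SVP with the median added came within 0.9 kcal/mol of the barrier at B3LYP-D3(BJ)/def2-SVP in eight of ten or more of these steps. For this step the sum is 69.3 kcal/mol and the barrier at B3LYP-D3(BJ)/def2-SVP 69.3 kcal/mol: 0.0 kcal/mol apart, within the allowance; with nothing added the two barriers lie 0.2 kcal/mol apart; this step is itself among the 79 steps counted. On the same geometries the more reliable ωB97M-V/def2-TZVP gives this step a barrier of 77.9 kcal/mol.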